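`C=CC[N+:1](=[CH2:3])[O-:8].C/[CH:7]=[CH:4]/C=O>>C=CC[N:1]1[CH2:3][C@@H:7](C)[C@H:4](C=O)[O:8]1`

`C1CC1[N+:1](=[CH2:3])[O-:8].C/[CH:7]=[CH:4]/C=O>>C[C@H:7]1[CH2:3][N:1](C2CC2)[O:8][C@@H:4]1C=O`

One class holds both reactions shown: taken from left to right as drawn, either one is a 1,3-dipolar cycloaddition of a nitrone to an alkene.

One thing separates the two structures: the group on N1 is allyl in the allyl member and cyclopropyl in the cyclopropyl member. On the left-hand side of each reaction stand two molecules. One is the nitrone, in which N1 carries that group, a double bond to the methylene carbon C3 and a single bond to O8, with a formal plus charge on N1 and a formal minus charge on O8. The other, identical in both reactions, is a four-carbon alkene with a double bond C7-C4, a methyl group on C7 and a formyl group on C4. On the right-hand side of each stands one molecule, a five-membered ring running N1, C3, C7, C4, O8 and back to N1, with the formal charges gone. Two bonds form: C3-C7 and O8-C4. C3-N1 drops to a single bond, and so does C7-C4. The changed group sits directly on N1 on both sides, an atom whose bonds change. In the allyl member it is a three-carbon chain joined to N1 through its methylene carbon, with its own double bond at the end away from N1. In the cyclopropyl member it is a three-membered ring joined to N1 through one ring carbon.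

The structures of reactants and products were optimised once, at B3LYP-D3(BJ)/def2-SVP, and both levels use them; what is compared throughout is the electronic reaction energy in the gas phase; two reaction energies within 1.0 kcal/mol of each other are too close to call; otherwise the more negative one is named as the lower; both reaction energies are defined alike: the difference between the separate, relaxed molecules of the two sides, with the left-hand side subtracted. The reaction energies at B3LYP-D3(BJ)/def2-SVP are -27.4 kcal/mol (the allyl member) and -25.5 kcal/mol (the cyclopropyl member); the two differ by 1.9 kcal/mol, with the allyl member the lower. At B3LYP-D3(BJ)/def2-TZVP the allyl member shows a reaction energy of -20.1 kcal/mol, the cyclopropyl member one of -18.8 kcal/mol: a difference of 1.3 kcal/mol, and the allyl member lies lower. The difference, the cyclopropyl member's reaction energy less the allyl member's, is itself a reaction energy: that of a formal exchange, the cyclopropyl member's reaction run forwards and the allyl member's run backwards. As the level changes, the allyl member's reaction energy shifts by +7.3 kcal/mol, the cyclopropyl member's by +6.7 kcal/mol: the difference goes from +1.9 kcal/mol to +1.3 kcal/mol, a change of 0.6 kcal/mol. For this class the count runs over 542 pairs, which draw on 654 reactions: this change of level shifts a reaction energy by 7.4 kcal/mol and the difference within a pair by 0.6 kcal/mol, median sizes; in eight pairs out of ten the difference changes by at most 1.2 kcal/mol; a lower member can be named at B3LYP-D3(BJ)/def2-SVP in 389 pairs: at B3LYP-D3(BJ)/def2-TZVP the same member is lower in 358, the other in none, and the call is too close in 31; the pairs counted for the class include this pair. If a further pair from the class is to be judged, estimate the difference at B3LYP-D3(BJ)/def2-TZVP by the one at B3LYP-D3(BJ)/def2-SVP; eight times out of ten the two lie within 1.2 kcal/mol; the ranking is kept in 358 of 389 ranked pairs; a difference changes by 0.6 kcal/mol in the median, a reaction energy on its own shifts by 7.4 kcal/mol: at least twice as much; the accuracy of either level is not what these counts test. For this pair the rule is off by 0.6 kcal/mol, a miss within the 1.2 kcal/mol that covers eight pairs in ten; the ranking is the same both times: the allyl member lies lower at B3LYP-D3(BJ)/def2-SVP and at B3LYP-D3(BJ)/def2-TZVP.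

How often such an estimate holds was counted on some computed cases of the class; for further cases it may hold less often.

The reaction energies are better taken from ωB97M-V/def2-TZVP, which on the same geometries gives -32.4 kcal/mol for the allyl member and -30.6 kcal/mol for the cyclopropyl member.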